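`COc1ccccc1CC[S@H+:3][SiH2-:1]>>COc1ccccc1CC[S:3][SiH3:1]`

`COc1cccc(CC[S@@H+:3][SiH2-:1])c1>>COc1cccc(CC[S:3][SiH3:1])c1`

One class holds both reactions shown: taken from left to right as drawn, either one is a shift of a hydrogen from sulfur to silicon in the Lewis adduct of a silylene with a single thiol molecule, the second half of the insertion into the S-H bond, computed in the gas phase.

The single change between the two structures is the place of the methoxy group on the benzene ring. In the 2-methoxyphenyl member it stands on the ring carbon next to the one that carries the two-carbon chain; in the 3-methoxyphenyl member one ring carbon stands between those two positions. On the left-hand side of each reaction stands one molecule with a formal positive charge on S3 and a formal negative charge on Si1: S3 carries H3, Si1 and the chain, and Si1 carries two hydrogens besides S3. On the right-hand side stands one uncharged molecule in which S3 carries Si1 and the chain, and Si1 carries three hydrogens, the former H3 among them. Si1-H3 is the new bond of the right-hand side; S3-H3 is lost. Relative to the atoms whose bonds change, the methoxy group stands at the same place on both sides of a reaction, beyond the chain: the ring carbon that bears it is four bonds from S3 in the 2-methoxyphenyl member and five bonds from S3 in the 3-methoxyphenyl member.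

One definition serves both members: right-hand side less left-hand side, taken between the reactant and the product, each at its lowest located minimum; lower means more negative or less positive, and a lower member is named only where the two differ by more than 1.0 kcal/mol; the same structures, optimised at B3LYP-D3(BJ)/def2-SVP, are used for both kinds of energy, and the harmonic frequencies come from that level; what is compared throughout is the reaction energy at B3LYP-D3(BJ)/def2-SVP in the gas phase; in the free energies the temperature is 298.15 K and each molecule is an ideal gas at 1 atm. The reaction energies in electronic energy are -40.4 kcal/mol (the 2-methoxyphenyl member) and -43.9 kcal/mol (the 3-methoxyphenyl member); the two differ by 3.5 kcal/mol, with the 3-methoxyphenyl member the lower. In free energy the reaction energy of the 2-methoxyphenyl member is -39.7 kcal/mol and that of the 3-methoxyphenyl member -41.4 kcal/mol; the difference comes to 1.7 kcal/mol, and the lower value belongs to the 3-methoxyphenyl member. On paper, the 3-methoxyphenyl member's reaction forwards and the 2-methoxyphenyl member's backwards add up to an exchange, whose energy is the 3-methoxyphenyl member's reaction energy less the 2-methoxyphenyl member's. Between electronic energy and free energy the shifts in reaction energy are +0.7 kcal/mol for the 2-methoxyphenyl member, +2.5 kcal/mol for the 3-methoxyphenyl member; with its sign, the difference is -3.5 kcal/mol before and -1.7 kcal/mol after the change, 1.8 kcal/mol apart. Within the class (123 counted pairs from 117 reactions), the median shift of a reaction energy is 1.2 kcal/mol in size, the median change of a difference 0.6 kcal/mol; eight in ten differences change by 1.3 kcal/mol or less; a lower member can be named in electronic energy in 60 pairs: in free energy the same member is lower in 30, the other in none, and the call is too close in 30; the pairs counted for the class include this pair. If a further pair from the class is to be judged, the difference in electronic energy is kept as the estimate in free energy, with 1.3 kcal/mol either way covering eight cases out of ten; the lower member stays the lower in 30 of 60 pairs that can be ranked; single reaction energies are shifted at least twice as much, 1.2 kcal/mol against 0.6 kcal/mol in the median; what is measured is the change of the kind of energy, not the error of the harmonic treatment. In this pair the difference changes by 1.8 kcal/mol, outside the rule's 1.3 kcal/mol; the ranking is the same both times: the 3-methoxyphenyl member lies lower in electronic energy and in free energy.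

How often such an estimate holds was counted on some computed cases of the class; for further cases it may hold less often.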